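`O=[C:1]([N:7]=[N+:6]=[N-:9])[C:2]1(C2OCCO2)CCC1>>[N:9]#[N:6].O=[C:1]=[N:7][C:2]1(C2OCCO2)CCC1`

`COc1ccccc1[C:2]1([C:1](=O)[N:7]=[N+:6]=[N-:9])CCC1>>COc1ccccc1[C:2]1([N:7]=[C:1]=O)CCC1.[N:6]#[N:9]`

Taken from left to right as drawn, the one reaction is a Curtius rearrangement and so is the other.

Both reactions share the same five reacting atoms: the carbonyl carbon C1, the ring carbon C2, and the nitrogen chain N7, N6, N9. The left-hand side of each reaction is a single molecule, an acyl azide built on a cyclobutane ring. In it, C2 is bonded to C1, C1 carries the oxygen and is bonded to N7, and the chain runs from N7 through N6 to N9. The right-hand side of each reaction holds two molecules: dinitrogen, made of N6 and N9, and an isocyanate, in which C2 is bonded to N7 and N7 to C1.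

The right-hand side has the bond C2-N7, which the left-hand side lacks. C2-C1 and N7-N6 are gone. C1-N7 rises to a double bond. N6-N9, drawn double on the left-hand side, is triple on the right-hand side.

The one group that is changed stands on C2. The 1,3-dioxolan-2-yl member carries there a saturated ring with two oxygens, bonded through the ring carbon between those oxygens. The 2-methoxyphenyl member carries a benzene ring, with its methoxy group on the ring carbon next to the one bonded to C2. On both sides of each reaction, the group is attached directly to C2, an atom whose bonds change.

Either member's reaction energy is a difference between the separate, relaxed molecules of the two sides: right-hand side less left-hand side; lower means more negative or less positive, and a lower member is named only where the two differ by more than 1.0 kcal/mol; the structures of reactants and products were optimised once, at B3LYP-D3(BJ)/def2-SVP, and both levels use them; what is compared throughout is the electronic reaction energy in the gas phase.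

At B3LYP-D3(BJ)/def2-SVP the 1,3-dioxolan-2-yl member shows a reaction energy of -48.7 kcal/mol, the 2-methoxyphenyl member one of -44.6 kcal/mol: the 1,3-dioxolan-2-yl member is lower in reaction energy by 4.1 kcal/mol.

The reaction energies at B3LYP-D3(BJ)/def2-TZVP are -53.6 kcal/mol (the 1,3-dioxolan-2-yl member) and -49.7 kcal/mol (the 2-methoxyphenyl member), so that the 1,3-dioxolan-2-yl member lies 3.9 kcal/mol lower.

Run the 2-methoxyphenyl member's reaction forwards and the 1,3-dioxolan-2-yl member's backwards, on paper: the energy of that exchange is the 2-methoxyphenyl member's reaction energy less the 1,3-dioxolan-2-yl member's.

As the level changes, the 1,3-dioxolan-2-yl member's reaction energy shifts by -4.9 kcal/mol, the 2-methoxyphenyl member's by -5.1 kcal/mol; that takes the difference from +4.1 kcal/mol to +3.9 kcal/mol: a change of 0.2 kcal/mol.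

In this class, where 297 pairs of 203 reactions are counted, 0.2 kcal/mol is the median size of a difference's change, 4.9 kcal/mol that of a reaction energy's shift; in eight pairs out of ten the change is 0.5 kcal/mol or less; ranking is possible at B3LYP-D3(BJ)/def2-SVP for 148 pairs: at B3LYP-D3(BJ)/def2-TZVP the ranking comes out the same in 136, opposite in none, too close to call in 12; this pair is part of that count.

Given a further pair from this class, carry the difference at B3LYP-D3(BJ)/def2-SVP over unchanged; eight times out of ten the difference at B3LYP-D3(BJ)/def2-TZVP lies within 0.5 kcal/mol of that; the lower member stays the lower in 136 of 148 pairs that can be ranked; for a single reaction energy the median shift is 4.9 kcal/mol, two times the difference's 0.2 kcal/mol or more; whether either level is right in itself, these counts do not say.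

Carried over unchanged, this pair's difference would be off by 0.2 kcal/mol, within the 0.5 kcal/mol allowed; the ranking is the same both times: the 1,3-dioxolan-2-yl member lies lower at B3LYP-D3(BJ)/def2-SVP and at B3LYP-D3(BJ)/def2-TZVP.

How often such an estimate holds was counted on some computed cases of the class; for further cases it may hold less often.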